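`O=[N+]([O-])c1ccc([C:2]([CH2:5][O:3][CH:8]=[CH2:7])=[CH2:4])cc1`

Notes on one saddle point and on what "its barrier" can mean. A para-nitrophenyl group sits on C2, the central carbon of the allyl part. C2 also carries the methylene end C4 and the methylene C5. C5 is bonded to O3, and O3 carries the vinyl group made of C8 and C7. As drawn: `O=[N+]([O-])c1ccc([C:2]([CH2:5][O:3][CH:8]=[CH2:7])=[CH2:4])cc1>>O=[N+]([O-])c1ccc([C:2](=[CH2:5])[CH2:4][CH2:7][CH:8]=[O:3])cc1`.

As drawn, from left to right, this step is a Claisen-type [3,3]-sigmatropic rearrangement of an allyl vinyl or allyl aryl ether, sulfide or amine.

C7-C4 forms and O3-C5 breaks. C8-O3 rises to a double bond, C5-C2 rises to a double bond, C7-C8 drops to a single bond, and C2-C4 drops to a single bond. The reacting atoms form a ring of six atoms at the transition state, a chair.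

The forecaster reasoned that the aryl ring on C2 would stay conjugated along the whole path. It reasoned that this ring would stabilise the transition state and bring the barrier below that of the parent allyl vinyl ether. The forecaster reasoned that termini without a heteroatom would add no further acceleration. The forecaster reasoned that trading a carbon-oxygen single bond and an enol-ether double bond for a carbon-carbon single bond and a carbonyl double bond would release energy.

One convention first: what follows is electronic energy at ωB97M-V/def2-TZVP on geometries from B3LYP-D3(BJ)/def2-SVP in the gas phase, with each barrier counted from the reactant at its lowest located minimum, wherever nothing else is named. The saddle point stands at a barrier of 30.3 kcal/mol in electronic energy above the reactant at its lowest located minimum at ωB97M-V/def2-TZVP//B3LYP-D3(BJ)/def2-SVP in the gas phase. The blind forecast of 27.0 kcal/mol for the barrier in electronic energy above the reactant at its lowest located minimum at ωB97M-V/def2-TZVP//B3LYP-D3(BJ)/def2-SVP in the gas phase proved 3.3 kcal/mol too low.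

Now the kinds of energy, one at a time. Zero-point energy brings a barrier of 28.9 kcal/mol in electronic energy with zero-point energy above the reactant at its lowest located minimum at ωB97M-V/def2-TZVP//B3LYP-D3(BJ)/def2-SVP in the gas phase. Enthalpy comes next, with a barrier of 28.4 kcal/mol in enthalpy above the reactant at its lowest located minimum at ωB97M-V/def2-TZVP//B3LYP-D3(BJ)/def2-SVP in the gas phase. Free energy then gives a barrier of 30.0 kcal/mol in free energy (harmonic, 1 atm) above the reactant at its lowest located minimum at ωB97M-V/def2-TZVP//B3LYP-D3(BJ)/def2-SVP in the gas phase. The Grimme treatment of the low modes gives a barrier of 29.6 kcal/mol in free energy (low modes after Grimme, 1 atm) above the reactant at its lowest located minimum at ωB97M-V/def2-TZVP//B3LYP-D3(BJ)/def2-SVP in the gas phase.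

A standard state says at which pressure or concentration every species is taken when a free energy is quoted, and for dissolved species that is a fixed molar concentration.

The molar standard state with the Grimme low modes gives a barrier of 29.6 kcal/mol in free energy (low modes after Grimme, 1 M) above the reactant at its lowest located minimum at ωB97M-V/def2-TZVP//B3LYP-D3(BJ)/def2-SVP in the gas phase.

Next the method changes while the structures stay. Level after level on the same structures (the saddle point and the minima on both sides, from B3LYP-D3(BJ)/def2-SVP), the barrier in electronic energy above the reactant at its lowest located minimum in the gas phase reads 25.8 kcal/mol at B3LYP-D3(BJ)/def2-SVP, 27.3 kcal/mol at B3LYP/6-31G(d), 30.9 kcal/mol at M06-2X/def2-TZVP, 31.7 kcal/mol at ωB97X-D/def2-SVP and 30.3 kcal/mol at ωB97M-V/def2-TZVP.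

Solvent comes last. For acetonitrile, at B3LYP-D3(BJ)/def2-SVP, in electronic energy, the SMD (solvation model based on density) continuum model of acetonitrile in place of the gas phase lowers the barrier, counted from the reactant at its lowest located minimum, by 1.1 kcal/mol.

Where does the step lead? The path ends with a reaction energy of -18.5 kcal/mol in electronic energy between the minima at the two ends of the path at ωB97M-V/def2-TZVP//B3LYP-D3(BJ)/def2-SVP in the gas phase. The step has a reaction energy of -17.7 kcal/mol in electronic energy between the reactant and the product, each at its lowest located minimum at ωB97M-V/def2-TZVP//B3LYP-D3(BJ)/def2-SVP in the gas phase. The blind forecast of -18.0 kcal/mol for the reaction energy in electronic energy between the reactant and the product, each at its lowest located minimum at ωB97M-V/def2-TZVP//B3LYP-D3(BJ)/def2-SVP in the gas phase proved 0.3 kcal/mol too low, which counts as a hit.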